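Look first at what sits on the reacting atoms as drawn: `c1nc(O[C@@H]2CC[C@@H](C)N(C(=O)c3c(-n4nccn4)cccc3)C2)cc(c1)[C:5]#[CH:3].[N+:1](=[N:4]Cc1ccc(F)cc1)=[N-:9]>>[n:9]1[n:1][n:4]([c:5](-c2cc(ncc2)O[C@@H]2CC[C@H](N(C(c3c(-n4nccn4)cccc3)=O)C2)C)[cH:3]1)Cc1ccc(F)cc1`. C3 carries one hydrogen. C5 carries the pyridine ring, which also bears the ether oxygen. N4 carries the methylene of the fluorobenzyl group, N1 is the central azide nitrogen and N9 is the terminal one. This is a cycloaddition of an azide to a terminal alkyne that gives the 1,5-triazole. C3-N9 forms and C5-N4 forms, and the product carries a five-membered triazole ring. In the reactants C3-C5 is drawn as a triple bond, and N4-N1 and N1-N9 as double bonds.

Can a drawing settle how high the barrier is, or how long the new bonds are at the saddle point? The forecaster had the drawings, the bonds that change, the method and what was asked, but no number. The forecaster reasoned that the alkyne and the azide would both have to bend strongly from their linear shapes before much bonding was repaid. The forecaster assumed that the partners would begin bound to each other, and that this would add to the barrier. It thought the pyridine ring with its alkoxy group would give small help through conjugation. It expected a small penalty from the benzyl-bearing nitrogen standing next to the aryl-bearing carbon. The forecaster reasoned that the terminal N9 could come close to the bare C3. It expected the aryl group on C5 to let that carbon remain further from N4. A neural network potential named OrbMol v2 gave the energies and structures. The potential was fitted to ωB97M-V with def2-TZVPD. A small network trained on like steps at the potential's target DFT level corrected geometries and energies alike.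

What do the optimised structures say? The saddle point shows lengths of 2.11 Å for C3-N9 and 2.16 Å for C5-N4. The guess of 2.05 Å for C3-N9 came out 0.06 Å too short. For the other contact, the forecast of 2.26 Å for C5-N4 proved 0.10 Å too long.

A careful reader wants a second measure beside the lengths. Wiberg bond orders and charges are those of GFN2-xTB. The new contacts have C3-N9 with a bond order of 0.30 in the transition structure and C5-N4 with a bond order of 0.23. The bonds drawn as multiple appear as C3-C5 with a bond order of 2.53, N4-N1 with a bond order of 1.49 and N1-N9 with a bond order of 2.04. And what does a finished bond look like? The product has C3-N9 measuring 1.36 Å at the product end and C5-N4 at 1.35 Å at the product end of the path.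

Now the height of the climb, and what stands behind it. Gas-phase electronic energy is meant, measured from the two partners' complex. The calculation arrives at a barrier that comes to 24.0 kcal/mol. The blind guess of 24.0 kcal/mol for the barrier was right to the printed digit. Where does the step finish in energy? The balance is a reaction energy that comes to -68.8 kcal/mol from one end of the path to the other. The start is one located arrangement of the partners, in one conformer, which need not be the lowest.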